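The structures of `N#CC/[CH:6]=[S+:8]/[O-:3].FC(F)(F)[C:5]#[CH:4]>>N#CC[C@@H:6]1[S:8][O:3][CH:4]=[C:5]1C(F)(F)F` already say which groups sit where. In the left-hand molecule, C6 holds one hydrogen and a methylene carbon that leads on to the cyano group. C6 is double-bonded to S8, which carries the formal positive charge, and S8 in turn holds O3, which carries the formal negative charge. In the right-hand molecule, the trifluoromethyl group stands on the inner alkyne carbon C5, while the terminal carbon C4 keeps its hydrogen. As drawn, from left to right, this step is a 1,3-dipolar cycloaddition of a sulfine (a thiocarbonyl oxide) to an alkyne.

Comparing the two sides of the drawing gives the bonds at stake. C6 ends up joined to C5 and O3 to C4, so the atoms C6, S8, O3, C4 and C5 close into a ring of five. C6-C5 and O3-C4 are the two new bonds. C6-S8 drops to a single bond, and C5-C4, a triple bond on the left, is a double bond on the right. The trifluoromethyl group and the arm bearing the cyano group end up on neighbouring ring atoms, C5 and C6, and the hydrogen-bearing C4 ends up bonded to O3.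

The drawing leaves open what happens along the path. Where on it does the transition state lie? How high is the barrier? Do C6-C5 and O3-C4 change together or one after the other?

These questions are taken up by following the path from the reactant end onward, with two atom pairs in view: C6 with C5, and O3 with C4. Two conventions apply throughout. Barriers are counted from the complex of the two partners; unless something else is named they are given in electronic energy, in the gas phase, at B3LYP-D3(BJ)/def2-SVP. For the bond data, the charges are IAO charges and the bond orders are of Wiberg's kind, in the IAO basis.

Near the start of the stretch in question, the things to look at are the separation within each pair and the energy. 4% into the stretch of the path in which the bonds change, the electronic energy at B3LYP-D3(BJ)/def2-SVP in the gas phase stands at 7.4 kcal/mol above the complex of the two partners; C6-C5 is 2.68 Å long (bond order 0.06), O3-C4 is 2.43 Å long (0.08).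

The next thing to locate is the saddle point. The transition state lies at 38% of the stretch of the path in which the bonds change. Judged by how far the bond changes have come, the transition state is early. For its height, the calculation gives a 14.6 kcal/mol barrier in electronic energy above the complex of the two partners at B3LYP-D3(BJ)/def2-SVP in the gas phase. Beside it stands a 22.1 kcal/mol barrier in electronic energy above the complex of the two partners at ωB97M-V/def2-TZVP//B3LYP-D3(BJ)/def2-SVP in the gas phase.

What of the two new bonds at this saddle point? C6-C5 and O3-C4 are about equally far along at the transition state. The next question is where each of them reaches the middle of its change. C6-C5 is half changed at 52% of the stretch of the path in which the bonds change, and O3-C4 is half changed at 53% of that stretch. For the path as a whole, along the path the bonds change in one stage.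

The last place to look is the closing part of the stretch, at the same two atom pairs and at the energy beside them. 97% into the stretch of the path in which the bonds change, the electronic energy at B3LYP-D3(BJ)/def2-SVP in the gas phase stands at 43.7 kcal/mol below the complex of the two partners; C6-C5 is 1.65 Å long (bond order 0.94), O3-C4 is 1.38 Å long (1.08). At 97% of that stretch the path is not yet at its end: the energy there lies 23.8 kcal/mol above the minimum at the product end of the path. The calculation gives a reaction energy of -67.5 kcal/mol in electronic energy between the minima at the two ends of the path at B3LYP-D3(BJ)/def2-SVP in the gas phase. The def2-SVP basis is too small for the bonds of oxidised sulfur. This step's reaction energy is better taken from ωB97M-V/def2-TZVP, which on the same geometries gives -57.1 kcal/mol.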